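Notes to self on the hydrogen shift in `C[C-:9](C)/[O+:2]=[N:8]\[CH2:7]O`, which ends as `C[CH:9](C)[O:2]/[N:8]=[CH:7]/O`.

Start with what sits where. C9 carries two methyl groups and a formal negative charge, and it is bonded to O2, which is drawn with a formal positive charge. O2 is drawn with a double bond to N8. N8 is bonded to C7, and C7 carries a hydroxyl group and the hydrogen H7. The chain between the two carbons therefore runs C9, O2, N8, C7, with H7 hanging on the C7 end.

In the product the former H7 sits on C9, which now has two methyl groups, one hydrogen and O2 around it, and the formal charges are gone. The bookkeeping is short. C7-H7 breaks. C9-H7 forms. C7-N8 rises to a double bond, and the double bond between O2 and N8 of the reactant is drawn single in the product. The hydroxyl group stays on C7 throughout, and so do the methyl groups on C9.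

Questions I want settled. How high is the barrier for handing H7 over? Where on the path does the transition state lie? Does C7-H7 let go while C9-H7 is made, or does one of them run ahead of the other?

Conventions, so I do not have to look them up again: barriers are counted from the minimum at the reactant end of the path; unless something else is named they are given in electronic energy, in the gas phase, at B3LYP-D3(BJ)/def2-SVP. Also, bond orders are Wiberg bond orders in the IAO basis and charges are IAO charges.

The height comes next. For the hydrogen transfer the calculation finds a barrier in electronic energy above the minimum at the reactant end of the path at B3LYP-D3(BJ)/def2-SVP in the gas phase that comes to 7.2 kcal/mol. The single point on the same geometry yields a barrier in electronic energy above the minimum at the reactant end of the path at ωB97M-V/def2-TZVP//B3LYP-D3(BJ)/def2-SVP in the gas phase that comes to 7.9 kcal/mol.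

Now walk along the path from the reactant end. As for the location of the top, the transition state lies at 46% of the stretch of the path in which the bonds change. The thing to look at right next to it is H7 between its two carbons, meaning both distances and both bond orders: 49% into the stretch of the path in which the bonds change, the electronic energy at B3LYP-D3(BJ)/def2-SVP in the gas phase stands at 7.1 kcal/mol above the minimum at the reactant end of the path; C9-H7 is 1.62 Å long (bond order 0.34), C7-H7 is 1.32 Å long (0.57).

From here on, keep watching the same two contacts of H7, and the energy relative to the starting minimum. Close to the product end of the stretch the molecule looks like this: 97% into that stretch the energy stands at -25.4 kcal/mol; C9-H7 is 1.11 Å long (bond order 0.87), C7-H7 is 1.94 Å long (0.05).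

That leaves the question of sequence for the two bonds to H7, and the computed bond orders settle it: along the path C7-H7 and C9-H7 change together.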